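The bonds to be made in `N[CH:8]=[CH2:9].N[C:2]1([OH:1])C[CH2:7]1>>N[CH:8]([CH3:9])[CH2:7]C[C:2](N)=[O:1]` are C9-H1 and C8-C7, and those to be broken are O1-H1 and C7-C2. Steps of two public data sets, computed anew, with the same pattern of forming, breaking and order-changing bonds between the same elements make up its class.

One partner is aminoethene, `[CH2:9]=[CH:8]N`. As drawn, C8 of its double bond carries the amino group and one hydrogen, and C9 is the methylene end, with two hydrogens and no other substituent. The other partner is an aminocyclopropanol, `N[C:2]1([OH:1])C[CH2:7]1`, whose ring is made up of C2, C7 and one unlabelled methylene carbon. C2 bears two substituents beyond its ring bonds: an amino group and the hydroxyl group, whose oxygen is O1 and whose hydrogen is H1. C7 is a ring methylene bonded to C2. The unlabelled ring carbon keeps its bonds to both C2 and C7, and each nitrogen stays on the carbon that carries it.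

Between the two molecules, C9 takes up H1 from O1, and C8 takes up C7 from C2. At the saddle point the reacting atoms H1, O1, C2, C7, C8 and C9 form a ring of six atoms. C8-C9 drops to a single bond, and C2-O1 rises to a double bond. The product, an amino amide, `[CH3:9][CH:8](N)[CH2:7]C[C:2](N)=[O:1]`, is an open chain in which the bond C8-C7 joins the two former molecules. C9 is now a methyl group, C8 bears the amino group, one hydrogen, C9 and C7, and C2 is the carbonyl carbon of a primary amide.

On geometries from B3LYP-D3(BJ)/def2-SVP throughout: electronic energies in the gas phase, with barriers from the separated molecules. The barrier of this step: 35.8 kcal/mol at M06-2X/def2-TZVP; 34.4 kcal/mol at ωB97M-V/def2-TZVP; the move, -1.4 kcal/mol. The 68 steps of its class computed alike show -0.3 kcal/mol in the median for that change, eight of ten between -1.1 kcal/mol and +1.4 kcal/mol: this step lies under the lower end of that span. Between M06-2X/def2-TZVP and ωB97M-V/def2-TZVP the class's median move is small, -0.3 kcal/mol: on a next step of this class computed alike it is the allowance that counts: 1.7 kcal/mol around the barrier at M06-2X/def2-TZVP with the median added, as in eight of ten or more of these steps. This step's own sum, 35.5 kcal/mol, misses its barrier at ωB97M-V/def2-TZVP by 1.1 kcal/mol: within the allowance; that allowance is the span's longer side: a step can lie beyond the nearer end of the span and within the allowance; taken as it is, the barrier at M06-2X/def2-TZVP misses that at ωB97M-V/def2-TZVP by 1.4 kcal/mol; this step is one of the 68 steps counted.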